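In `C/[C:6](c1ccc(Cl)cc1)=[S+:4]\[O-:5].FC(F)(F)[C:3]#[CH:2]>>C[C@@:6]1(c2ccc(Cl)cc2)[S:4][O:5][CH:2]=[C:3]1C(F)(F)F`, C6 carries a methyl group and a chlorophenyl group and is bonded to S4, which in turn carries O5. On the other partner, C3 bears the trifluoromethyl group and C2 is the terminal carbon with its hydrogen. As drawn, from left to right, this step is a 1,3-dipolar cycloaddition of a sulfine (a thiocarbonyl oxide) to an alkyne. Two bonds form, C6-C3 and O5-C2, and C6-S4 drops to a single bond. The drawn product is a five-membered ring of C6, S4, O5, C2 and C3, with a double bond between C2 and C3.

The forecaster expected a raised barrier from the quaternary centre forming at C6. It reasoned that an electron-poor alkyne and an electron-poor sulfine would make a mismatched pair. It thought that the transition state would have to bend the linear alkyne unit. The forecaster expected energy to be released as the triple bond and the polarised carbon-sulfur double bond gave way to two new single bonds and a double bond. It thought that the weak sulfur-oxygen bond and the quaternary centre and nonplanar sulfur of the ring would hold that release in check.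

How high, then, is the saddle point? Throughout, energies are given in electronic energy at ωB97M-V/def2-TZVP//B3LYP-D3(BJ)/def2-SVP in the gas phase, unless something else is named, and a barrier is counted from the separated molecules. The calculation arrives at a barrier in electronic energy above the separated molecules at ωB97M-V/def2-TZVP//B3LYP-D3(BJ)/def2-SVP in the gas phase that comes to 17.1 kcal/mol. On the height of this saddle point, the blind forecast of 23.0 kcal/mol for the barrier in electronic energy above the separated molecules at ωB97M-V/def2-TZVP//B3LYP-D3(BJ)/def2-SVP in the gas phase lies 5.9 kcal/mol over the calculated value.

That figure is only the start of a ladder of energies for one and the same structure. The first correction yields a barrier in electronic energy with zero-point energy above the separated molecules at ωB97M-V/def2-TZVP//B3LYP-D3(BJ)/def2-SVP in the gas phase that comes to 18.2 kcal/mol. The next rung shows a barrier in enthalpy above the separated molecules at ωB97M-V/def2-TZVP//B3LYP-D3(BJ)/def2-SVP in the gas phase that comes to 17.7 kcal/mol. The free energy of activation is the difference in Gibbs free energy between the transition state and its reference state. The harmonic treatment yields a barrier in free energy (harmonic, 1 atm) above the separated molecules at ωB97M-V/def2-TZVP//B3LYP-D3(BJ)/def2-SVP in the gas phase that comes to 31.3 kcal/mol. The treatment of the low modes brings a barrier in free energy (low modes after Grimme, 1 atm) above the separated molecules at ωB97M-V/def2-TZVP//B3LYP-D3(BJ)/def2-SVP in the gas phase that comes to 32.2 kcal/mol. A change of standard state gives a barrier in free energy (harmonic, 1 M) above the separated molecules at ωB97M-V/def2-TZVP//B3LYP-D3(BJ)/def2-SVP in the gas phase that comes to 29.4 kcal/mol. Both changes in place, the ladder ends with a barrier in free energy (low modes after Grimme, 1 M) above the separated molecules at ωB97M-V/def2-TZVP//B3LYP-D3(BJ)/def2-SVP in the gas phase that comes to 30.3 kcal/mol.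

The count can also start elsewhere. The other zero is the complex of the two partners, and there the calculation reaches a barrier in electronic energy above the complex of the two partners at ωB97M-V/def2-TZVP//B3LYP-D3(BJ)/def2-SVP in the gas phase that comes to 23.6 kcal/mol. The same zero yields a barrier in free energy (low modes after Grimme, 1 atm) above the complex of the two partners at ωB97M-V/def2-TZVP//B3LYP-D3(BJ)/def2-SVP in the gas phase that comes to 26.0 kcal/mol. Counted from the complex of the two partners the barrier in electronic energy at B3LYP-D3(BJ)/def2-SVP in the gas phase is 9.8 kcal/mol higher than counted from the separated molecules. Keep basis-set superposition in mind: with a double-zeta basis, partners that sit close use each other's basis functions, so the complex and the saddle point both come out a few kcal/mol too low relative to the separated molecules.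

Now to where the step leads. The path closes with a reaction energy in electronic energy between the minima at the two ends of the path at ωB97M-V/def2-TZVP//B3LYP-D3(BJ)/def2-SVP in the gas phase that comes to -47.9 kcal/mol. The geometry level gives a reaction energy in electronic energy between the minima at the two ends of the path at B3LYP-D3(BJ)/def2-SVP in the gas phase that comes to -55.1 kcal/mol. The free molecules show a reaction energy in electronic energy between the separate, relaxed molecules of the two sides at ωB97M-V/def2-TZVP//B3LYP-D3(BJ)/def2-SVP in the gas phase that comes to -54.4 kcal/mol. The blind forecast of -22.0 kcal/mol for the reaction energy in electronic energy between the separate, relaxed molecules of the two sides at ωB97M-V/def2-TZVP//B3LYP-D3(BJ)/def2-SVP in the gas phase lies 32.4 kcal/mol over the calculated value.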